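We begin at the board with the whole step: `[RhH2+:6]<-1<-2(<-[P:7](CC[P:2]1(C)C)(C)C)(<-[CH2:8]=[CH:5]2CN(c1[n:4]c(C)co1)C(=O)CCC)<-[OH:1]C>>[RhH+:6]<-1([C@H:5](CN(C(=O)CCC)c2occ([n:4]2)C)[CH3:8])(<-[P:2](C)(C)CC[P:7]1(C)C)<-[OH:1]C`. Starting at the far end, we walk along the butanoyl chain to its amide carbonyl and reach the amide nitrogen, which carries a methyl-substituted oxazole ring with N4 in it. From that nitrogen a methylene leads to C5, and C5 is doubly bonded to the terminal C8, the pair sitting side-on at Rh6. Beside them on Rh6 we read H6 and another hydrogen. An arrow shows a ligand atom that lends electrons to the metal, and neighbouring carbons with arrows are held side-on as one unit. Both geometries and energies were produced by a neural network potential, OrbMol v2. The ligands of Rh6 at the start include bis(dimethylphosphino)ethane and methanol. What happens here is an insertion of an alkene into one rhodium-hydrogen bond of a cationic dihydride. The system carries one positive charge overall, and the counterion was left out. The alkene starts lined up with the bond from Rh6 to H6, so no turn is in the barrier. One arrangement of the ligands was computed.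

The forecaster saw the drawing, the kind of step and a note on the starting form, and no number, and it took Rh6 for an electron-poor cationic centre that needed little reorganisation. It judged that a hydride moves readily to an alkene held beside it, and that the strongly donating chelating diphosphine made H6 electron-rich and eager to migrate. It sent H6 to the terminal C8, leaving the metal on the substituted C5 as a secondary alkyl whose aminomethyl arm cost some crowding against the methyl groups on phosphorus. It treated the amide and oxazole as spectators, allowing only that their electron-withdrawing pull on C5 firmed up the metal-alkyl bond a little. It settled on a small barrier, as the step asked only for a compact shift of atoms and some alkene slippage. It then weighed the new carbon-hydrogen and metal-carbon bonds against the lost pi bond and metal-hydrogen bond, noted an unsaturated product only partly rescued by an agostic contact, and called the step fairly downhill. It placed the saddle point early to middle, with Rh6-H6 stretched only modestly.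

Now we turn to the calculation. OrbMol v2 aims to copy ωB97M-V/def2-TZVPD; a small network trained at this level on similar steps corrected the electronic energies. The electronic energies contain no zero-point energy, and a hydrogen moves in this step. Counting starts at the first minimum, with gas-phase electronic energy. How tall is the climb? We find a climb of 3.5 kcal/mol to the saddle point. The barrier comes from one initial conformer. The forecast of 7.0 kcal/mol for the barrier came out 3.5 kcal/mol too high. And where does the step finish? The end lies 2.2 kcal/mol below the start, which leaves a barrier that comes to 5.7 kcal/mol for the way back. On end minus start the forecaster said -10.0 kcal/mol, which is 7.8 kcal/mol too low.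

Next we trace the atoms on the board. C8-H6 forms while Rh6-H6 and Rh6-C8 turn into an agostic contact. How far does H6 travel from the metal? At the saddle point Rh6-H6 stands at 1.62 Å; it is 1.57 Å in the reactant form and 1.84 Å in the product form. The guess of 1.69 Å for Rh6-H6 in the transition structure came out 0.07 Å too long. The angle Rh6-H6-C8 is 72° in the reactant form, about 90° at the transition state and 97° in the product form. Turning to the carbon pair, we write down each contact in turn. Rh6-C8 runs from 2.25 Å in the reactant form to 2.23 Å at the transition state and to 2.31 Å in the product form. Rh6-C5 is 2.16 Å at the saddle and 2.07 Å in the product form. C5-C8 runs from 1.38 Å in the reactant form to 1.42 Å in the transition structure and to 1.50 Å in the product form. Then come the phosphorus atoms of the chelate. In the reactant form Rh6-P2 is 2.37 Å, at the saddle point 2.32 Å, in the product form 2.23 Å. At the transition state Rh6-P7 stands at 2.29 Å; it is 2.25 Å in the reactant form and 2.35 Å in the product form. C8-H6 is 1.19 Å in the product form. At the end H6 and C8 are held by Rh6 in an agostic contact that is not drawn. The saddle-point length of C8-H6 is left out, as the method fixes it less well. Out on the oxazole ring, we check the methanol. H1···N4 is 1.7 Å at all three points. Only this step of the cycle was computed.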